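Exam question: for the step `CC(C)[C:2]#[N+:3][O-:7].C[C:6]#[C:8]Br>>CC(C)[c:2]1[n:3][o:7][c:6](C)[c:8]1Br`, which bonds change, where does the transition state lie, and how high is the barrier?

The ring of atoms in which the bonds change has five members: C2, N3 and O7 from one molecule, C6 and C8 from the other. In `CC(C)[C:2]#[N+:3][O-:7]`, C2 carries the isopropyl group and is triply bonded to N3, which bears a formal positive charge; N3 is bonded to O7, which bears a formal negative charge. In `C[C:6]#[C:8]Br`, C6 carries the methyl group, C8 carries the bromine, and a triple bond joins C6 to C8. As drawn, from left to right, this step is a 1,3-dipolar cycloaddition of a nitrile oxide to an alkyne.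

On the right of the arrow, C2 is joined to C8 and O7 to C6, so the chain of three atoms and the pair of two atoms close into the one ring of `C[c:6]1[o:7][n:3][c:2](C(C)C)[c:8]1Br`. Two bonds form, C2-C8 and O7-C6. C2-N3 and C8-C6 are triple bonds on the left and ring bonds on the right; N3-O7 is a ring bond on the right as well. The isopropyl group stays on C2, the methyl group on C6 and the bromine on C8. Going round the ring, the atoms read C2, N3, O7, C6, C8 and back to C2.

With the drawing read, the calculation comes in. The setting, unless another is named: electronic energy, B3LYP-D3(BJ)/def2-SVP, the gas phase, with a barrier measured from the complex of the two partners. By bond order is meant the Wiberg bond order in the IAO basis.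

The path is now followed from the reactant end. Where does the transition state lie? The transition state is reached at 24% of the stretch of the path in which the bonds change. The pairs to look at there are C2 with C8 and O7 with C6: at 24% of the stretch of the path in which the bonds change, the electronic energy at B3LYP-D3(BJ)/def2-SVP in the gas phase is 17.3 kcal/mol above the complex of the two partners, with C2-C8 at 2.27 Å (bond order 0.25), O7-C6 at 2.35 Å (0.18).

How high is the barrier that the two molecules have to pass? The calculation finds a barrier of 17.3 kcal/mol above the complex of the two partners, in electronic energy at B3LYP-D3(BJ)/def2-SVP in the gas phase. Beside it stands a barrier of 19.9 kcal/mol above the complex of the two partners, in electronic energy at ωB97M-V/def2-TZVP//B3LYP-D3(BJ)/def2-SVP in the gas phase.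

How far have the two forming bonds come at the transition state? At the transition state the two forming bonds stand, on average, at 18% of their change in bond order; under 40% counts as early and over 60% as late, so it is early; the per cent of the stretch measures something else, the place on the way. The path runs in one stage.

The pairs C2 with C8 and O7 with C6 are the ones to read once more, now with the whole ring of C2, N3, O7, C6 and C8 in view: at 99% of the stretch of the path in which the bonds change, the electronic energy at B3LYP-D3(BJ)/def2-SVP in the gas phase is 63.3 kcal/mol below the complex of the two partners, with C2-C8 at 1.49 Å (bond order 1.16), O7-C6 at 1.45 Å (1.05). At 99% of that stretch the path is not yet at its end: the energy there lies 14.8 kcal/mol above the minimum at the product end of the path. Next comes a reaction energy of -78.1 kcal/mol between the minima at the two ends of the path, in electronic energy at B3LYP-D3(BJ)/def2-SVP in the gas phase.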